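`C[CH:1]1[O:9][CH:4](C)[O:5]1`

Let us draw the ring in which everything happens: C1, O9, C4 and O5, four atoms, alternating carbon and oxygen, and at the transition state the reacting atoms form this same ring of four. The methyl member is `C[CH:1]1[O:9][CH:4](C)[O:5]1`. C1-O9 breaks and C4-O5 breaks, and two aldehyde molecules come apart, `CC=O` each time. In the drawn products C1-O5 rises to a double bond, and C4-O9 rises to a double bond as well.

Now the one change. On C1 we wipe out the methyl group and write a methylideneamino group, which gives `C=N[CH:1]1[O:9][CH:4](C)[O:5]1`. The new group sits directly on an atom that gives up a bond, C1. C4 keeps its methyl group, across the ring. The fragments are now `C=NC=O` and `CC=O`.

What do we want to know? How high is the barrier in each member? How does each of the two breaking bonds look at the saddle point? Where does the step end?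

A word on the energies before we write any: unless something else is named, an energy here is an electronic energy at ωB97M-V/def2-TZVP on geometries from B3LYP-D3(BJ)/def2-SVP in the gas phase, and a barrier is counted from the minimum at the reactant end of the path. In the calculation, going from the methyl member to the methylideneamino member lowers the barrier in electronic energy above the minimum at the reactant end of the path at ωB97M-V/def2-TZVP//B3LYP-D3(BJ)/def2-SVP in the gas phase by 5.8 kcal/mol, from 37.6 kcal/mol to 31.8 kcal/mol.

Next we go into the two transition states, bond by bond. The group stands on C1. The bond to ask about is C1-O9, and the optimised structures say that C1-O9 at the transition state of the methyl member, 1.86 Å, is shorter than that bond at the transition state of the methylideneamino member, 1.94 Å. Then the bond on the far carbon, where C4-O5 at the transition state of the methyl member, 1.86 Å, is longer than that bond at the transition state of the methylideneamino member, 1.75 Å. Within the methylideneamino member itself, C4-O5 at the transition state of the methylideneamino member, 1.75 Å, is shorter than C1-O9, 1.94 Å.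

How far has the breaking come? For that we need a convention: by bond order is meant the Wiberg bond order in the IAO basis, at B3LYP-D3(BJ)/def2-SVP. In the symmetric case, C1-O9 and C4-O5 are about equally far along at the transition state of the methyl member. Across the pair, the mean share of their change in bond order that the two breaking bonds have made at the transition state of the methyl member, 55%, and that at the transition state of the methylideneamino member, 56%, are about the same. As for how evenly the two bonds change, the synchronicity at the transition state of the methylideneamino member, 0.84, is smaller than that at the transition state of the methyl member, 1.00. On the position along the path, the transition state is central in both members.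

Where does each step end? At the product side, the reaction energy in electronic energy between the minima at the two ends of the path at ωB97M-V/def2-TZVP//B3LYP-D3(BJ)/def2-SVP in the gas phase for the methylideneamino member, -6.2 kcal/mol, is lower than that for the methyl member, -3.4 kcal/mol.

We come back to the lengths at the saddle point. Does the C4-O5 distance go along with the barrier here?

In this pair the lower barrier in electronic energy above the minimum at the reactant end of the path at ωB97M-V/def2-TZVP//B3LYP-D3(BJ)/def2-SVP in the gas phase goes with the shorter C4-O5 distance at the transition state.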